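Which groups sit at the reacting atoms of `COC(OC)/[N:3]=[CH:6]/[O:2][C:4](C)=O>>COC(OC)[N:3]([CH:6]=[O:2])[C:4](C)=O`? On the left, N3 carries a dimethoxymethyl group, a single carbon bearing two methoxy groups, and is joined to C6 by a double bond. C6 bears one hydrogen and O2. O2 is joined by a single bond to C4, the carbonyl carbon of an acetyl group, and C4 also bears a methyl group.

The step drawn here, read from left to right, is a Mumm rearrangement.

Which bonds change, and between which atoms? N3-C4 forms and O2-C4 breaks, and the acetyl group is bonded through C4 to N3 on the right of the drawing. C6-O2 rises to a double bond, and C6-N3 drops to a single bond.

What is new in the product? N3 bears three carbon groups: the dimethoxymethyl group, the acetyl group at C4, and a formyl group made up of C6, its hydrogen and O2.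

The two barriers told here count from the reactant at its lowest located minimum; in this class one molecule passes through the saddle point; all at B3LYP-D3(BJ)/def2-SVP in the gas phase, the geometries and harmonic frequencies too. No vibration is ever at rest; what all of them keep at absolute zero is the zero-point energy, and its change enters the barrier.

In electronic energy the barrier is 21.5 kcal/mol, with zero-point energy 20.9 kcal/mol: this step's correction comes to -0.6 kcal/mol.

Over 155 counted steps of the class: a median correction of -0.8 kcal/mol, -1.1 kcal/mol to -0.6 kcal/mol for four in five; this step's correction lies at the upper end of that range.

The rule to carry over: electronic barrier less 0.8 kcal/mol gives the barrier with zero-point energy, within 0.3 kcal/mol for at least four in five counted steps.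

Here: 21.5 kcal/mol less 0.8 kcal/mol leaves 20.7 kcal/mol, against 20.9 kcal/mol computed: 0.2 kcal/mol apart, inside the margin.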